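`Cl[C:9]#[N+:6][O-:1].CC[C:3](C(C)(C)C)=[S:7]`

Two bonds have to be made in this step, C9-S7 and O1-C3, and the reaction as drawn is `Cl[C:9]#[N+:6][O-:1].CC[C:3](C(C)(C)C)=[S:7]>>CC[C@:3]1(C(C)(C)C)[O:1][N:6]=[C:9](Cl)[S:7]1`. The step drawn here, read from left to right, is a 1,3-dipolar cycloaddition of a nitrile oxide to a thiocarbonyl group. In `Cl[C:9]#[N+:6][O-:1]` the carbon C9 carries the chlorine and is drawn with a triple bond to N6, and N6 in turn carries O1; the formal charges are plus on N6 and minus on O1. In `CC[C:3](C(C)(C)C)=[S:7]` the carbon C3 carries an ethyl group and a tert-butyl group, and it is drawn with a double bond to S7. The two new bonds link the ends of the chain C9, N6, O1 to the two atoms of the thiocarbonyl group: S7 goes to C9, and O1 goes to C3. In `CC[C@:3]1(C(C)(C)C)[O:1][N:6]=[C:9](Cl)[S:7]1` the five atoms C3, O1, N6, C9 and S7 make up a five-membered ring, and the formal charges are gone. S7-C3 drops to a single bond in the same step. C9-N6 is drawn as a double bond in that ring. The chlorine stays on C9, and the ethyl and tert-butyl groups stay on C3. Nothing is drawn as broken outright: all five ring atoms stay linked to their old neighbours.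

The structures leave open what the energy profile looks like, and the calculation has to supply that. For all that comes, energies are given in electronic energy at B3LYP-D3(BJ)/def2-SVP in the gas phase, unless something else is named, and a barrier is counted from the complex of the two partners. As for the bonds, the charges are IAO charges and the bond orders are of Wiberg's kind, in the IAO basis. The pairs to follow are C9 with S7 and O1 with C3. For these pairs, 1% into the stretch of the path in which the bonds change, the electronic energy at B3LYP-D3(BJ)/def2-SVP in the gas phase stands at 2.8 kcal/mol above the complex of the two partners; C9-S7 is 2.83 Å long (bond order 0.05), O1-C3 is 2.73 Å long (0.05).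

Where does the transition state lie? The transition state lies at 24% of the stretch of the path in which the bonds change. How high is the barrier? The climb comes out as a barrier of 4.7 kcal/mol in electronic energy above the complex of the two partners at B3LYP-D3(BJ)/def2-SVP in the gas phase. Beside it stands a barrier of 6.6 kcal/mol in electronic energy above the complex of the two partners at ωB97M-V/def2-TZVP//B3LYP-D3(BJ)/def2-SVP in the gas phase. How far have the two forming bonds come at the transition state? The two forming bonds have made 18% of their change in bond order at the transition state, on average: by that measure (under 40% early, over 60% late) it is early; where it lies on the way, in per cent of the stretch, is another measure. The path has a single stage.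

Look then at C9-S7 and O1-C3 again: 48% into the stretch of the path in which the bonds change, the electronic energy at B3LYP-D3(BJ)/def2-SVP in the gas phase stands at 0.1 kcal/mol below the complex of the two partners; C9-S7 is 2.25 Å long (bond order 0.53), O1-C3 is 2.23 Å long (0.36). The point at 48% of that stretch is not the path's end: its energy stands 41.9 kcal/mol above the minimum at the product end of the path. The calculation gives a -42.0 kcal/mol reaction energy in electronic energy between the minima at the two ends of the path at B3LYP-D3(BJ)/def2-SVP in the gas phase. For steps of this kind the more reliable ωB97M-V/def2-TZVP puts the reaction energy about 10 kcal/mol lower than B3LYP-D3(BJ)/def2-SVP does, which would make it about -52 kcal/mol for this step.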